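`C[C:6](=O)[O:9]/[CH:3]=[CH:5]\[CH:8]=[N:7]\c1cccc(Cl)c1`

The question is what the group on N7 does to the barrier of the two reactions `C[C:6](=O)[O:9]/[CH:3]=[CH:5]\[CH:8]=[N:7]\c1cccc(Cl)c1>>C[C:6](=O)[N:7](c1cccc(Cl)c1)/[CH:8]=[CH:5]\[CH:3]=[O:9]` and `COC/[N:7]=[CH:8]/[CH:5]=[CH:3]\[O:9][C:6](C)=O>>COC[N:7](/[CH:8]=[CH:5]\[CH:3]=[O:9])[C:6](C)=O`. As drawn, an acetyl group sits on the oxygen O9, with C6 as its carbonyl carbon. O9 is joined to C3 of the chain C3, C5, C8, and that chain ends in the imine nitrogen N7. N7-C6 forms and O9-C6 breaks. Along the chain C8-C5 rises to a double bond, C3-O9 rises to a double bond, N7-C8 drops to a single bond and C5-C3 drops to a single bond. The product of each reaction carries the acetyl group on N7, and O9 ends as the carbonyl oxygen of an aldehyde at C3. The one change is a 3-chlorophenyl group in the first reaction and a methoxymethyl group in the second. The varied group stands directly on N7, an atom that gains a bond.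

The forecaster reasoned that the barrier would depend mainly on the nucleophilicity of N7 and on the stabilization of the imine in the reactant. An aryl group on N7 should draw the lone pair into the ring, and the chlorine should withdraw further density. That should make N7 a poorer nucleophile and should stabilize the imine of the reactant. The 3-chlorophenyl member would then need more energy to reach a transition state in which nitrogen has begun to bond to C6. A saturated methoxymethyl group should leave the lone pair localized and more basic. The forecaster concluded that the methoxymethyl member would have the lower barrier, and it guessed the size of the gap as well.

What follows is electronic energy at ωB97M-V/def2-TZVP on geometries from B3LYP-D3(BJ)/def2-SVP in the gas phase wherever nothing else is named, with each barrier counted from the reactant at its lowest located minimum. The blind forecast that the methoxymethyl member would have the lower barrier holds: the barrier in electronic energy above the reactant at its lowest located minimum at ωB97M-V/def2-TZVP//B3LYP-D3(BJ)/def2-SVP in the gas phase for the methoxymethyl member, 15.0 kcal/mol, is lower than that for the 3-chlorophenyl member, 16.2 kcal/mol. As to the gap, the blind forecast of 4.0 kcal/mol for the gap by which the methoxymethyl member would lie below the other, both barriers taken in electronic energy above the reactant at its lowest located minimum at ωB97M-V/def2-TZVP//B3LYP-D3(BJ)/def2-SVP in the gas phase, came out 2.8 kcal/mol too large. With the 3-chlorophenyl group on N7 exchanged for methoxymethyl, the barrier in electronic energy above the reactant at its lowest located minimum at ωB97M-V/def2-TZVP//B3LYP-D3(BJ)/def2-SVP in the gas phase of the methoxymethyl member lies 1.2 kcal/mol below that of the 3-chlorophenyl member.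

By bond order is meant the Wiberg bond order in the IAO basis, by charge the IAO charge, at B3LYP-D3(BJ)/def2-SVP. At the atom that carries the group, the charge on N7 at the transition state of the 3-chlorophenyl member, -0.18 e, is more positive than that at the transition state of the methoxymethyl member, -0.23 e. For the bonds N7-C6 and O9-C6, the mean share of their change in bond order that the two forming and breaking bonds have made at the transition state of the methoxymethyl member, 35%, is smaller than that at the transition state of the 3-chlorophenyl member, 42%. On the position along the path, the transition state of the 3-chlorophenyl member is central, and the transition state of the methoxymethyl member is early. The two members are about the same in the charge on O9, the charge on C6 and the synchronicity, all at the transition state. Where the step ends, the reaction energy in electronic energy between the separate, relaxed molecules of the two sides at ωB97M-V/def2-TZVP//B3LYP-D3(BJ)/def2-SVP in the gas phase for the methoxymethyl member, -5.2 kcal/mol, is lower than that for the 3-chlorophenyl member, -0.6 kcal/mol. For the level on which the geometries were optimised, the barrier in electronic energy above the reactant at its lowest located minimum at B3LYP-D3(BJ)/def2-SVP in the gas phase for the methoxymethyl member, 11.8 kcal/mol, is lower than that for the 3-chlorophenyl member, 13.4 kcal/mol.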